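`CC(C)/[CH:1]=[S+:6]/[O-:3].C1COC([C:7]#[CH:5])O1`

The bonds to be made are C1-C5 and O3-C7, and none is to be broken outright, in the reaction as drawn: `CC(C)/[CH:1]=[S+:6]/[O-:3].C1COC([C:7]#[CH:5])O1>>CC(C)[C@H:1]1[S:6][O:3][C:7](C2OCCO2)=[CH:5]1`. As drawn, from left to right, this step is a 1,3-dipolar cycloaddition of a sulfine (a thiocarbonyl oxide) to an alkyne. The sulfine `CC(C)/[CH:1]=[S+:6]/[O-:3]` has three heavy atoms at its reacting end: C1, S6 and O3. C1 carries one hydrogen and an isopropyl group and is doubly bonded to S6. S6 carries the positive formal charge and is singly bonded to O3, which carries the negative one. The drawing places the isopropyl group and O3 trans across C1-S6. The alkyne `[CH:5]#[C:7]C1OCCO1` has a triple bond between C5 and C7. C5 is the terminal carbon and bears one hydrogen. C7 bears the acetal carbon of a dioxolane ring, a five-membered ring in which two oxygens are both attached to that carbon. Neither the isopropyl group nor the dioxolane ring has a bond that changes. The new bond C1-C5 joins the sulfine's carbon to the terminal alkyne carbon, and the new bond O3-C7 joins its oxygen to the substituted alkyne carbon. C1-S6 drops to a single bond and C5-C7 drops to a double bond. The link between S6 and O3 is drawn single on both sides of the arrow, and the product `CC(C)[C@@H:1]1[CH:5]=[C:7](C2OCCO2)[O:3][S:6]1` carries no formal charges. New in it is a five-membered ring of C1, S6, O3, C7 and C5, holding one carbon-carbon double bond, with C1 as a stereocentre of drawn configuration. The geometries come from B3LYP-D3(BJ)/def2-SVP; the barriers, electronic energies in the gas phase, count from the complex of the two partners. 19.1 kcal/mol at B3LYP/def2-SVP, 17.7 kcal/mol at B3LYP-D3(BJ)/def2-SVP: this step's barrier moves by -1.4 kcal/mol between the two. Over 45 steps of the class, computed alike, that change has a median of -2.6 kcal/mol; its middle eight tenths run from -4.0 kcal/mol to -1.4 kcal/mol: this step lies at the upper edge of that span. Add the class's median to a barrier at B3LYP/def2-SVP: in eight of ten or more of these steps the sum lay within 1.4 kcal/mol of the barrier at B3LYP-D3(BJ)/def2-SVP; on a next step of the class allow for as much. This step's own sum, 16.5 kcal/mol, misses its barrier at B3LYP-D3(BJ)/def2-SVP by 1.2 kcal/mol: within the allowance; with nothing added the two barriers lie 1.4 kcal/mol apart; this step is itself among the 45 steps counted.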